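Two bonds have to be made and none broken outright in `C[N:9]=[N+:6]=[N-:5].Fc1ccc(C[C:1]#[CH:7])cc1>>C[n:9]1[n:6][n:5][cH:7][c:1]1Cc1ccc(F)cc1`: N9 of the azide forms a new bond to C1 of the alkyne, and N5 forms a new bond to C7 in the same step. The molecule on the left is methyl azide, a chain of three nitrogens, N9, N6 and N5, with a methyl group on N9; N6 carries the formal plus charge and N5 the formal minus charge. The molecule on the right is a terminal alkyne. C7 is the end carbon of its triple bond and bears one hydrogen. C1 is the inner carbon and bears a methylene group, and that methylene carries a benzene ring with a fluorine opposite the point of attachment. The product has a new ring of five atoms, three nitrogens and two carbons, and no formal charges. The triple bond C1-C7 becomes a ring bond, and N9-N6 and N6-N5 of the azide chain become ring bonds beside it.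

52 reactions that we have computed ourselves make up a card (the numbers of one class's reactions, counted together) of this reaction's class: each is, as drawn, a 1,3-dipolar cycloaddition of an azide to an alkyne; these reactions all pair an azide with a terminal alkyne; the card takes, of each reaction, the path that bonds the substituted carbon of the alkyne to the substituted nitrogen of the azide. The card's members are told apart by the group on the azide's nitrogen and the group on the methylene carbon beside a terminal triple bond; no other drawn feature differs among them. The level is ωB97M-V/def2-TZVP//B3LYP-D3(BJ)/def2-SVP in the gas phase, the energies are electronic, and a barrier counts from the separated molecules. With 18.0 kcal/mol as their median, eight of ten of the card's barriers fall between 16.4 kcal/mol and 19.3 kcal/mol. Tried on its own members, each left out in turn, the median of the others misses the calculated barrier by 1.1 kcal/mol on the mean; 88% of these estimates lie within two kcal/mol. For this reaction, left out of the count, the card says 18.0 kcal/mol. Calculated, this reaction's barrier is 18.1 kcal/mol. That lies inside the span of the card's middle eight tenths. At 0.1 kcal/mol too low, the estimate's miss is smaller than the card's mean error of 1.1 kcal/mol. At the saddle point, for N9-C1 eight of ten of the card's reactions have 2.20 Å to 2.25 Å, the card estimates 2.23 Å, and the calculation gives 2.23 Å; for N5-C7 eight of ten of the card's reactions have 2.10 Å to 2.16 Å, the card estimates 2.12 Å, and the calculation gives 2.12 Å. N9-C1 is the longer of the two forming bonds in the card's estimate and in the calculation alike.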